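As drawn in `CCC(C)(C)[C:2]#[CH:5].C[BH:1]C>>CCC(C)(C)/[CH:2]=[CH:5]/[B:1](C)C`, C2, the inner carbon of the triple bond, carries a quaternary carbon with two methyl groups and an ethyl group on it, and C5, the outer carbon, carries a single hydrogen atom. This molecule is a terminal alkyne, with the quaternary carbon directly beside the triple bond and the ethyl group one atom further out. Its partner is dimethylborane, a neutral molecule in which B1 has three bonds: two to methyl groups and one to the hydrogen H1. In the one step drawn, B1-H1 breaks, C5-B1 forms at the terminal carbon, and C2-H1 forms at the inner carbon. In the product C5 bears boron and one hydrogen, C2 bears the former H1 and the quaternary carbon, C5-C2 is drawn as a double bond, and boron and the quaternary carbon stand on opposite sides of it.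

This reaction's class has a card (a summary in numbers, counted over reactions of one class), which rests on 32 reactions of our own computing; each is, as drawn, a hydroboration of an alkyne by a free monomeric borane, boron and hydrogen adding to one side over four centres; they all pair a terminal alkyne with dimethylborane, or methoxyethyne with catecholborane; the card takes, of each reaction, the path that forms the new stereogenic double bond in the (E) form. Electronic energies throughout, at ωB97M-V/def2-TZVP//B3LYP-D3(BJ)/def2-SVP in the gas phase; barriers are measured from the separated molecules. The barriers on the card centre on a median of 1.6 kcal/mol and, for eight of ten, stay between 0.0 kcal/mol and 3.4 kcal/mol. For a member left out, the estimate by the others' median lies 1.6 kcal/mol from its calculated barrier on the mean; it comes within two kcal/mol for 84% of the members. For this reaction the estimate, the median of the other members, is 1.6 kcal/mol. This reaction's calculated barrier is -0.6 kcal/mol. Counted from the separated molecules this barrier is negative: the two first bind to a complex, and the saddle point still lies below where they started. Of the card's barriers eight in ten fill a range, and this one lies under its lower end. The estimate missed by 2.2 kcal/mol, too high; that is larger than the card's mean error of 1.6 kcal/mol. At the saddle point, the card has C5-B1 between 1.74 Å and 1.82 Å in eight of ten reactions and estimates 1.77 Å; calculated: 1.77 Å; the card has C2-H1 between 1.85 Å and 1.97 Å in eight of ten reactions and estimates 1.87 Å; calculated: 1.90 Å; the card has B1-H1 between 1.23 Å and 1.25 Å in eight of ten reactions and estimates 1.25 Å; calculated: 1.24 Å.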